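`CN(C)[C:7]([O:8][C@H:4](CC#N)[CH:6]=[CH2:5])=[CH2:2]`

A: Start with the bonds. C2-C5 forms and O8-C4 breaks. Those are the one new bond and the one lost bond in `CN(C)[C:7]([O:8][C@H:4](CC#N)[CH:6]=[CH2:5])=[CH2:2]`.

B: And the bonds in between?

A: Read them off the drawing. C7-O8 rises to a double bond, and C4-C6 rises to a double bond. C2-C7 drops to a single bond, and C6-C5 drops to a single bond. The result is `CN(C)[C:7](=[O:8])[CH2:2][CH2:5]/[CH:6]=[CH:4]/CC#N`, with the dimethylamino group still on C7 and the cyanomethyl group still on C4.

B: So six labelled atoms take part. What do they look like at the saddle point?

A: There the reacting atoms form a ring of six atoms, in a chair shape.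

B: Then the question is how high that saddle point lies. And a barrier is always a barrier at some level. Where do the structures come from?

A: The convention comes in here: the level is B3LYP-D3(BJ)/def2-SVP in the gas phase and the energies are given in electronic energy, unless something else is named; a barrier is counted from the reactant at its lowest located minimum. The saddle point and the minima on both sides were optimised there, and the other four levels are single points on those structures.

B: What does leaving the geometry's own level do to the barrier? Take the levels by name, one after another.

A: For the opening pair, set against B3LYP-D3(BJ)/def2-SVP, M06-2X/6-31G(d)//B3LYP-D3(BJ)/def2-SVP raises the barrier, counted from the reactant at its lowest located minimum, by 4.8 kcal/mol, both in electronic energy in the gas phase.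

B: And with the other basis set?

A: There, set against B3LYP-D3(BJ)/def2-SVP, M06-2X/def2-TZVP//B3LYP-D3(BJ)/def2-SVP raises the barrier, counted from the reactant at its lowest located minimum, by 5.6 kcal/mol, both in electronic energy in the gas phase.

B: Now the two remaining levels.

A: For one of them, set against B3LYP-D3(BJ)/def2-SVP, ωB97M-V/def2-TZVP//B3LYP-D3(BJ)/def2-SVP raises the barrier, counted from the reactant at its lowest located minimum, by 5.1 kcal/mol, both in electronic energy in the gas phase. For the other, set against B3LYP-D3(BJ)/def2-SVP, ωB97X-D/def2-TZVP//B3LYP-D3(BJ)/def2-SVP raises the barrier, counted from the reactant at its lowest located minimum, by 5.2 kcal/mol, both in electronic energy in the gas phase.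

B: Those are the shifts. What are the barriers themselves, in the same order?

A: In the calculation, keeping the structures of the saddle point and of the minima on both sides as B3LYP-D3(BJ)/def2-SVP gave them, the barrier in electronic energy above the reactant at its lowest located minimum in the gas phase is 18.3 kcal/mol at B3LYP-D3(BJ)/def2-SVP, 23.1 kcal/mol at M06-2X/6-31G(d), 23.9 kcal/mol at M06-2X/def2-TZVP, 23.4 kcal/mol at ωB97M-V/def2-TZVP and 23.5 kcal/mol at ωB97X-D/def2-TZVP.

B: One question is left. How does the product stand against the reactant at the geometry's own level, and at one of the single-point levels?

A: The optimised structures yield a -34.7 kcal/mol reaction energy in electronic energy between the separate, relaxed molecules of the two sides at B3LYP-D3(BJ)/def2-SVP in the gas phase. Beside it stands a -34.1 kcal/mol reaction energy in electronic energy between the separate, relaxed molecules of the two sides at ωB97M-V/def2-TZVP//B3LYP-D3(BJ)/def2-SVP in the gas phase.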